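The alcohol `C[CH2:9][OH:3]` carries a methyl group on C9, and C9 also bears H9 and O3, with H3 on O3. The aldehyde `C[C@@H](Br)[CH:7]=[O:1]` has C7 doubly bonded to O1, and next to C7 stands a carbon that bears bromine and a methyl group.

What do the drawn structures say about the step? Written in full, it is `C[CH2:9][OH:3].C[C@@H](Br)[CH:7]=[O:1]>>C[CH:9]=[O:3].C[C@@H](Br)[CH2:7][OH:1]`. The step drawn here, read from left to right, is an uncatalysed transfer of two hydrogens from an alcohol to a carbonyl group. H9 goes from C9 to C7, and H3 goes from O3 to O1. So H9-C7 and H3-O1 form, H9-C9 and O3-H3 break, C9-O3 rises to a double bond and C7-O1 drops to a single bond.

What might one anticipate from these structures alone? The forecaster reasoned that O1 could take H3 from O3 at small cost. It expected O3-H3 to change before H9-C9, with the motion of H3 making C9 willing to give up H9 and C7 willing to take it. The path should then run in two stages through one transition state. The forecaster thought that the bromine would make C7 a better acceptor of H9. It expected the climb to be costly with no strong base or Lewis acid at hand. The exchange should be close to thermoneutral, so the transition state should be central.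

Now the calculation: the level is B3LYP-D3(BJ)/def2-SVP in the gas phase, the energies are given in electronic energy and a barrier is counted from the complex of the two partners, unless something else is named. For the bonds, bond orders are Wiberg bond orders in the IAO basis.

Take H9 between C9 and C7, and H3 between O3 and O1: the point at 23% of the stretch of the path in which the bonds change has an electronic energy at B3LYP-D3(BJ)/def2-SVP in the gas phase of 15.6 kcal/mol above the complex of the two partners, with 1.70 Å for H9-C7 (bond order 0.11), 1.55 Å for H3-O1 (0.13), 1.12 Å for H9-C9 (0.82), 0.98 Å for O3-H3 (0.74).

Where does the transition state lie? 52% of the stretch of the path in which the bonds change lies before the transition state. The blind forecast that the transition state would be central holds: early or late is judged here by the bond orders: on average the four forming and breaking bonds have come 50% of their way at the transition state (early under 40%, late over 60%), which makes it central; the place on the way, in per cent of the stretch, is a second measure.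

How high is the barrier? The calculation gives a 31.8 kcal/mol barrier at ωB97M-V/def2-TZVP//B3LYP-D3(BJ)/def2-SVP in the gas phase, in electronic energy, above the complex of the two partners. Beside it stands a 27.9 kcal/mol barrier at B3LYP-D3(BJ)/def2-SVP in the gas phase, in electronic energy, above the complex of the two partners. The blind forecast of 36.0 kcal/mol for the barrier in electronic energy above the complex of the two partners at B3LYP-D3(BJ)/def2-SVP in the gas phase lies 8.1 kcal/mol over the calculated value.

Do the bonds change together or one after the other? The blind forecast that the path would run in two stages does not hold: along the path the bonds change in one stage. For the two breaking bonds, H9-C9 has made half of its change by 51% of the stretch of the path in which the bonds change, and O3-H3 has made half of its change by 53% of that stretch. On their sequence, the blind forecast that O3-H3 would change before H9-C9 along the path stays open: the calculation does not settle it.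

Back to H9 and H3 across the same four bonds: the point at 94% of the stretch of the path in which the bonds change has an electronic energy at B3LYP-D3(BJ)/def2-SVP in the gas phase of 9.9 kcal/mol above the complex of the two partners, with 1.10 Å for H9-C7 (bond order 0.87), 0.98 Å for H3-O1 (0.75), 1.82 Å for H9-C9 (0.06), 1.59 Å for O3-H3 (0.12).

The point at 94% of that stretch is not the path's end: its energy stands 13.1 kcal/mol above the minimum at the product end of the path. The step has a reaction energy of -3.2 kcal/mol at B3LYP-D3(BJ)/def2-SVP in the gas phase, in electronic energy, between the minima at the two ends of the path. At this level and between these minima, the step is somewhat more downhill than the nearly thermoneutral exchange that the forecaster expected.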